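In `C=C/[CH:1]=[N+:3](/C)[O-:6]` the carbon C1 carries a vinyl group and one hydrogen, and it is doubly bonded to N3. N3 bears a methyl group and the oxygen O6, and the drawing puts the formal positive charge on N3 and the formal negative charge on O6. In `CO[C:7](C)=[CH2:5]` the carbon C7 carries a methoxy group and a methyl group, and its double bond runs to C5, a methylene end with two hydrogens. C1 and O6 thus stand at the two outer positions of a three-atom unit with N3 in the middle, and C5 and C7 are the two atoms of one double bond. The step as drawn is `C=C/[CH:1]=[N+:3](/C)[O-:6].CO[C:7](C)=[CH2:5]>>C=C[C@@H:1]1[N:3](C)[O:6][C@@:7](C)(OC)[CH2:5]1`. The step drawn here, read from left to right, is a 1,3-dipolar cycloaddition of a nitrone to an alkene.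

Read from the drawing, C1 is joined to C5 and O6 to C7, so two bonds form, C1-C5 and O6-C7. C1-N3 drops to a single bond and C5-C7 drops to a single bond. The new ring in `C=C[C@H:1]1[CH2:5][C@:7](C)(OC)[O:6][N:3]1C` has five members: C1, N3, O6, C7 and C5. The vinyl group stays on C1, the methoxy and methyl groups stay on C7, and the methyl group on N3 is unchanged. Both C1 and C7 are stereocentres as drawn in the product.

For the path itself a convention is needed. Here the level is B3LYP-D3(BJ)/def2-SVP in the gas phase, energies are told in electronic energy and a barrier is measured from the complex of the two partners, save where something else is named. By bond order is meant the Wiberg bond order in the IAO basis. The path has a single stage. On that path the atoms to look at are the pairs C1 with C5 and O6 with C7. At these two pairs, the point at 4% of the stretch of the path in which the bonds change has an electronic energy at B3LYP-D3(BJ)/def2-SVP in the gas phase of 7.9 kcal/mol above the complex of the two partners, with 2.65 Å for C1-C5 (bond order 0.06), 2.53 Å for O6-C7 (0.06). Where does the transition state lie? The transition state comes at 44% of the stretch of the path in which the bonds change. How high does it stand? The calculation gives a barrier of 18.6 kcal/mol at B3LYP-D3(BJ)/def2-SVP in the gas phase, in electronic energy, above the complex of the two partners. Beside it stands a barrier of 20.3 kcal/mol at ωB97M-V/def2-TZVP//B3LYP-D3(BJ)/def2-SVP in the gas phase, in electronic energy, above the complex of the two partners. How much of the change in bond order has taken place at that transition state? At the transition state the two forming bonds stand, on average, at 38% of their change in bond order; under 40% counts as early and over 60% as late, so it is early; the per cent of the stretch measures something else, the place on the way. For C1-C5 and O6-C7 once more, the point at 50% of the stretch of the path in which the bonds change has an electronic energy at B3LYP-D3(BJ)/def2-SVP in the gas phase of 17.9 kcal/mol above the complex of the two partners, with 2.06 Å for C1-C5 (bond order 0.52), 2.10 Å for O6-C7 (0.37). The point at 50% of that stretch is not the path's end: its energy stands 35.3 kcal/mol above the minimum at the product end of the path. Overall the step has a reaction energy of -17.4 kcal/mol at B3LYP-D3(BJ)/def2-SVP in the gas phase, in electronic energy, between the minima at the two ends of the path. B3LYP-D3(BJ)/def2-SVP puts this step's reaction energy too high: on the same geometries ωB97M-V/def2-TZVP gives -27.3 kcal/mol.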